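On seeing `C[C:4](=O)[N:9](N)[NH:2][OH:3]`, the forecaster thought of an acyl transfer within one molecule, in which the hydroxyl oxygen would attack the carbonyl carbon. The forecaster pictured the acetyl group shifting from nitrogen to oxygen in a single event, with the two nitrogens expected to pair up into a double bond. The drawn structures give the frame for this reading. In the reactant C4 is bonded to N9, N9 to N2 and N2 to O3, so the four reacting atoms make a chain whose two outer atoms are C4 and O3. The products are `C[C:4](=O)[OH:3]` and `[H]/[N:2]=[N:9]\N`. Between reactant and products C4-O3 forms, N9-C4 breaks and N2-O3 breaks, and the reacting atoms form a ring of four atoms at the transition state.

The forecaster reasoned that the products should be the more stable side, since a weak nitrogen-oxygen single bond would be traded for a carboxylic acid and a nitrogen-nitrogen double bond. That driving force alone might have argued for a saddle point before the middle, but the forecaster judged that the small ring would require all three bonds to have changed appreciably there. Its guess for the position of the transition state was therefore expected to be central. The forecaster argued that breaking an amide bond and a nitrogen-oxygen bond inside a four-atom ring should be costly, and it expected a barrier that the driving force would not remove. For the geometry, the forecaster expected the new carbon-oxygen bond to be partly made, and it expected the nitrogen-oxygen bond to be stretched only somewhat beyond a single bond.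

The geometry of the saddle point comes next. The calculation gives 1.99 Å for C4-O3 and 1.65 Å for N9-C4 and 2.05 Å for N2-O3 at the transition state. For what follows, by bond order is meant the Wiberg bond order in the IAO basis, by charge the IAO charge, at B3LYP-D3(BJ)/def2-SVP on the data set's geometries. At the saddle point the calculation gives C4-O3 with a bond order of 0.36 at the transition state, N2-O3 with a bond order of 0.40 and N9-C4 with a bond order of 0.67. The nitrogen pair appears as N9-N2 with a bond order of 1.56. On how far the bonds to oxygen have changed: C4-O3 has made 32% of its change in bond order, and N2-O3 has made 59% of its change in bond order. For the amide bond, N9-C4 has made 41% of its change in bond order. As an average, the three forming and breaking bonds have made 44% of their change in bond order on average. The charges the calculation assigns include -0.64 e on O3 and 0.48 e on C4.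

The question of height can now be taken up. Throughout, energies are given in electronic energy at B3LYP-D3/TZVP in the gas phase, unless something else is named, and a barrier is counted from the reactant as the data set optimised it on its own. The energies are the RGD1 data set's own, at B3LYP-D3/TZVP; the set assigned the saddle point to this reaction with a trained classifier and reports no path followed from it at a DFT level; bond orders and charges are ours, at B3LYP-D3(BJ)/def2-SVP on the data set's geometries. For the forward direction the calculation gives a barrier of 41.7 kcal/mol in electronic energy at B3LYP-D3/TZVP in the gas phase (above the reactant as the data set optimised it on its own). The balance of the two sides is a reaction energy in electronic energy at B3LYP-D3/TZVP in the gas phase (between the molecules of the two sides, each as the data set optimised it on its own) that comes to -19.3 kcal/mol. The way back has a 61.0 kcal/mol reverse barrier in electronic energy at B3LYP-D3/TZVP in the gas phase (above the separate products, each as the data set optimised it on its own).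

The verdicts follow item by item. On the height: the blind forecast of 32.0 kcal/mol for the barrier in electronic energy at B3LYP-D3/TZVP in the gas phase (above the reactant as the data set optimised it on its own) was 9.7 kcal/mol too low. On the position of the saddle point: the blind forecast that the transition state would be central holds: this is a central transition state. On the bond that forms: the blind forecast of 1.95 Å for C4-O3 at the transition state was 0.04 Å too short, which counts as a hit. On the nitrogen-oxygen bond: the forecast of 1.70 Å for N2-O3 was 0.35 Å too short.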